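The (trimethylsilyl)methyl member is drawn as `C[Si](C)(C)C[C@@H:3]1[CH:8]=[CH:9][S:6]1>>C[Si](C)(C)C/[CH:3]=[CH:8]/[CH:9]=[S:6]`, and the 4-fluorophenyl member as `Fc1ccc([C@H:3]2[CH:8]=[CH:9][S:6]2)cc1>>Fc1ccc(/[CH:3]=[CH:8]/[CH:9]=[S:6])cc1`. Taken from left to right as drawn, the one reaction is a four-electron ring opening of a 2H-thiete and so is the other.

The single change between the two structures is the group on C3: the (trimethylsilyl)methyl member carries a (trimethylsilyl)methyl group there, the 4-fluorophenyl member a 4-fluorophenyl group. The left-hand side of each reaction is a four-membered ring of three carbons and one sulfur, with that group as its one substituent. The ring atoms in order are C3, C8, C9 and S6, with the double bond between C8 and C9. The right-hand side of each reaction is an open chain with S6 at its end. For both members the same bonds change. S6-C3 breaks, and the ring is gone. C8-C3 rises to a double bond. S6-C9 rises to a double bond. C9-C8 drops to a single bond. The group stands directly on C3 on both sides, and C3 is one of the atoms whose bonds change. In the (trimethylsilyl)methyl member a methylene carbon is attached to C3, and the silicon is bonded to that methylene. In the 4-fluorophenyl member a carbon of the phenyl ring is attached to C3, and the fluorine stands para to that carbon.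

For both members the reaction energy is taken between the reactant and the product, each at its lowest located minimum, right-hand side less left-hand side; the four reaction energies are computed at B3LYP-D3(BJ)/def2-SVP for the gas phase; which member has the lower, that is the more negative, reaction energy is said only for differences above 1.0 kcal/mol; structures are not part of the comparison: reactants and products are those of B3LYP-D3(BJ)/def2-SVP, and so are the harmonic frequencies; in the free energies the temperature is 298.15 K and each molecule is an ideal gas at 1 atm. In electronic energy the (trimethylsilyl)methyl member shows a reaction energy of -13.3 kcal/mol, the 4-fluorophenyl member one of -14.7 kcal/mol; the difference comes to 1.4 kcal/mol, and the lower value belongs to the 4-fluorophenyl member. The (trimethylsilyl)methyl member has a reaction energy of -13.9 kcal/mol in free energy, the 4-fluorophenyl member one of -15.1 kcal/mol; the difference comes to 1.2 kcal/mol, and the lower value belongs to the 4-fluorophenyl member. The difference, the 4-fluorophenyl member's reaction energy less the (trimethylsilyl)methyl member's, is itself a reaction energy: that of a formal exchange, the 4-fluorophenyl member's reaction run forwards and the (trimethylsilyl)methyl member's run backwards. On going from electronic energy to free energy the reaction energy of the (trimethylsilyl)methyl member shifts by -0.6 kcal/mol, the one of the 4-fluorophenyl member by -0.4 kcal/mol: the difference goes from -1.4 kcal/mol to -1.2 kcal/mol, a change of 0.2 kcal/mol. Within the class (35 counted pairs from 31 reactions), this change of the kind of energy shifts a reaction energy by 0.4 kcal/mol and the difference within a pair by 0.3 kcal/mol, median sizes; in eight pairs out of ten the difference changes by at most 0.7 kcal/mol; for the 26 pairs that can be ranked in electronic energy, the ranking in free energy is the same in 26, reversed in none and too close to call in none; this pair was itself counted. Given a further pair from this class, the difference in electronic energy serves as the estimate in free energy, to within 0.7 kcal/mol eight times out of ten; in 26 of the 26 ranked pairs the lower member stays the same; one reaction energy alone shifts by 0.4 kcal/mol in the median, more than the 0.3 kcal/mol of a difference but short of double; the counts compare one setting with the other and give no verdict on the harmonic treatment. The rule, applied to this pair, misses by 0.2 kcal/mol, within the 0.7 kcal/mol allowed; the 4-fluorophenyl member stays the lower member, in electronic energy and in free energy.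

How often such an estimate holds was counted on some computed cases of the class; for further cases it may hold less often.

With the geometries unchanged, a better level, ωB97M-V/def2-TZVP, gives electronic reaction energies of -7.5 kcal/mol for the (trimethylsilyl)methyl member and -7.1 kcal/mol for the 4-fluorophenyl member. By those values the two reaction energies are too close to rank. In free energy, by the same corrections as above, they become -8.1 kcal/mol for the (trimethylsilyl)methyl member and -7.5 kcal/mol for the 4-fluorophenyl member, so there the two reaction energies are too close to rank.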